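Look with me at the reaction as drawn, `FC(F)(F)[C:2](=[NH:9])[O:4][CH2:3]/[CH:1]=[CH:6]/c1ccco1>>FC(F)(F)[C:2]([NH:9][C@@H:6](c1ccco1)[CH:1]=[CH2:3])=[O:4]`, and start with what sits on or next to the reacting atoms. C2 carries a trifluoromethyl group, and C6 carries a furan ring, bound through the ring carbon next to the ring oxygen. As drawn, from left to right, this step is a [3,3]-sigmatropic rearrangement of an allylic imidate to an amide (the Overman type).

What is the molecule on the left? You are looking at an imidate. C2 holds O4 by a single bond and N9 by a double bond, and N9 bears one hydrogen. O4 is bonded to C3, a methylene carbon. C3 is joined to C1, and C1 stands in a double bond to C6, drawn trans. Each of C1 and C6 bears one hydrogen.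

And the molecule on the right? You now have an amide, with a trifluoroacetyl group on N9. Which bonds are new, and which are gone? N9-C6 forms, and O4-C3 breaks. What happens at the carbon-oxygen and carbon-nitrogen bonds on C2? C2-O4 rises to a double bond, and N9-C2 drops to a single bond. And in the carbon chain? C3-C1 rises to a double bond, and C1-C6 drops to a single bond. C3 is now the methylene end of a vinyl group. C6 is a stereocentre as drawn, and you can read off its four partners: N9, the furan ring, one hydrogen and that vinyl group, attached through C1.

Both levels are run on one set of geometries, from B3LYP-D3(BJ)/def2-SVP; all energies are electronic energies in the gas phase; by reaction energy is meant the difference between the reactant and the product, each at its lowest located minimum. This step's reaction energy reads -11.8 kcal/mol at B3LYP-D3(BJ)/def2-SVP and -11.6 kcal/mol at ωB97M-V/def2-TZVP: a shift of +0.2 kcal/mol. Within the class, over 279 counted steps, the shift has a median of +2.6 kcal/mol, eight of ten from +0.6 kcal/mol to +4.7 kcal/mol; this step, one of those counted, lies under that span. For a further step in this class, the class's rule gives that step's reaction energy at ωB97M-V/def2-TZVP as the one at B3LYP-D3(BJ)/def2-SVP plus 2.6 kcal/mol, give or take 2.1 kcal/mol, that span's farthest reach from its median; the margin tells how well the one level can stand in for the other in this class, not how accurate either is. Worked on this step, -11.8 kcal/mol plus 2.6 kcal/mol makes -9.2 kcal/mol; the calculation at ωB97M-V/def2-TZVP has -11.6 kcal/mol, a gap of 2.4 kcal/mol, outside the margin.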